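In `C/[N+:8]([CH2-:7])=[CH:5]\C.C1CC1[C:1]#[CH:3]>>C[N:8]1[CH2:7][CH:3]=[C:1](C2CC2)[C@@H:5]1C`, C5-C1 and C7-C3 have to be made: what is going on at each of these atoms, and what do the numbers say about a step like this?

The step drawn here, read from left to right, is a 1,3-dipolar cycloaddition of an azomethine ylide to an alkyne.

On the left stands the ylide `[CH2-:7]/[N+:8](C)=[CH:5]/C`. N8 bears a formal positive charge and a methyl group, C7 is a methylene end with a formal negative charge, and C5 is a carbon with one hydrogen and a methyl group, joined to N8 by a double bond. Beside it stands the terminal alkyne `[CH:3]#[C:1]C1CC1`: C3 carries one hydrogen, C1 carries a cyclopropyl group, and C1-C3 is a triple bond.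

On the right stands one molecule, `C[C@H:5]1[C:1](C2CC2)=[CH:3][CH2:7][N:8]1C`. Its new ring has five members, four carbons and one nitrogen. C5-C1 and C7-C3 are the new bonds. C5-N8 drops to a single bond, and C1-C3 drops to a double bond. The formal charges on N8 and C7 are gone from the drawing, and N8 carries three single bonds, to C7, C5 and its methyl group. C5 is now a stereocentre, drawn with one defined configuration and bonded to N8, C1, its methyl group and its hydrogen.

The energies are electronic, in the gas phase; each reaction energy is taken between the separate, relaxed molecules of the two sides; both levels are run on one set of geometries, from B3LYP-D3(BJ)/def2-SVP. From B3LYP-D3(BJ)/def2-SVP to B3LYP-D3(BJ)/def2-TZVP this step's reaction energy goes from -88.6 kcal/mol to -81.4 kcal/mol: a shift of +7.2 kcal/mol. Among the 482 steps counted for this class, the shift has a median of +7.2 kcal/mol, eight of ten from +5.8 kcal/mol to +8.2 kcal/mol; this step, one of those counted, lies inside that span. For a further step in this class, the class's rule gives that step's reaction energy at B3LYP-D3(BJ)/def2-TZVP as the one at B3LYP-D3(BJ)/def2-SVP plus 7.2 kcal/mol, with a margin of 1.4 kcal/mol, that span's farthest reach from its median; it is the shift's spread that the margin measures: how near either level comes to the true value is another matter. Worked on this step, -88.6 kcal/mol plus 7.2 kcal/mol makes -81.4 kcal/mol: the value at B3LYP-D3(BJ)/def2-TZVP, to the tenth.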